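In `C[Si](C)(C)[CH:4]=[C:9]=O.CC(C)=[C:8]=[O:7]>>CC(C)=[C:8]1[C@H:4]([Si](C)(C)C)[C:9](=O)[O:7]1` the bonds to make are C4-C8 and C9-O7. C4-C9 drops to a single bond, and C8-O7 drops to a single bond.

Take the two reactants atom by atom. In `C[Si](C)(C)[CH:4]=[C:9]=O` C4 carries the trimethylsilyl group and one hydrogen, and C9 is the central carbon, double-bonded to C4 and to its own oxygen. In `CC(C)=[C:8]=[O:7]` C8 is the central carbon, double-bonded to O7 and to the carbon that holds the two methyl groups. The two molecules bring different double bonds to the job: the silyl ketene brings its carbon-carbon double bond, C4-C9, and the dimethyl ketene brings its carbon-oxygen double bond, C8-O7. The product `CC(C)=[C:8]1[O:7][C:9](=O)[C@H:4]1[Si](C)(C)C` contains a four-membered ring of three carbons and one oxygen. Going round that ring from C8, one meets C4, then C9, then O7, and so back to C8. The carbon with the two methyl groups stays double-bonded to C8, outside the ring. C9 keeps its own oxygen as a carbonyl group, and C4 keeps its hydrogen and its silyl group.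

As drawn, from left to right, this step is a [2+2] cycloaddition of two ketenes to a 4-alkylidene beta-lactone (the diketene type).

How high is the climb to the saddle point for this pair? From which starting point is that height taken? And what becomes of the number when the same geometries are scored at other levels?

For what comes next, barriers are counted from the separated molecules; unless something else is named they are given in electronic energy, in the gas phase, at ωB97M-V/def2-TZVP//B3LYP-D3(BJ)/def2-SVP. The calculation gives this pair of ketenes a barrier of 19.4 kcal/mol in electronic energy above the separated molecules at ωB97M-V/def2-TZVP//B3LYP-D3(BJ)/def2-SVP in the gas phase.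

The count has a second starting point. Starting there, the same saddle point carries a barrier of 23.2 kcal/mol in electronic energy above the complex of the two partners at ωB97M-V/def2-TZVP//B3LYP-D3(BJ)/def2-SVP in the gas phase.

The distance between these two zeros can also be read at the level that produced the geometries. Counted from the complex of the two partners the barrier in electronic energy at B3LYP-D3(BJ)/def2-SVP in the gas phase is 6.0 kcal/mol higher than counted from the separated molecules. Keep basis-set superposition in mind: with a double-zeta basis, partners that sit close use each other's basis functions, so the complex and the saddle point both come out a few kcal/mol too low relative to the separated molecules.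

Now the level of theory. The geometries stay untouched here, and only the energy scored on them changes. On the geometries optimised at B3LYP-D3(BJ)/def2-SVP, the saddle point's and those of the minima on both sides, the barrier in electronic energy above the separated molecules in the gas phase comes to 17.2 kcal/mol at B3LYP-D3(BJ)/def2-SVP, 17.0 kcal/mol at B3LYP-D3(BJ)/6-31G(d), 14.1 kcal/mol at PBE0-D3(BJ)/def2-SVP, 16.7 kcal/mol at PBE0-D3(BJ)/def2-TZVP and 19.4 kcal/mol at ωB97M-V/def2-TZVP.

Each entry can then be held against the level that gave the geometries. Set against B3LYP-D3(BJ)/def2-SVP, B3LYP-D3(BJ)/6-31G(d)//B3LYP-D3(BJ)/def2-SVP moves the barrier, counted from the separated molecules, by 0.2 kcal/mol, which counts as about the same, both in electronic energy in the gas phase. Set against B3LYP-D3(BJ)/def2-SVP, PBE0-D3(BJ)/def2-SVP//B3LYP-D3(BJ)/def2-SVP lowers the barrier, counted from the separated molecules, by 3.1 kcal/mol, both in electronic energy in the gas phase. Set against B3LYP-D3(BJ)/def2-SVP, PBE0-D3(BJ)/def2-TZVP//B3LYP-D3(BJ)/def2-SVP moves the barrier, counted from the separated molecules, by 0.5 kcal/mol, which counts as about the same, both in electronic energy in the gas phase.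

That leaves the other end of the path, where the ring stands finished.

The step shows a -21.9 kcal/mol reaction energy in electronic energy between the minima at the two ends of the path at B3LYP-D3(BJ)/def2-SVP in the gas phase.

The path ends with a -23.6 kcal/mol reaction energy in electronic energy between the minima at the two ends of the path at ωB97M-V/def2-TZVP//B3LYP-D3(BJ)/def2-SVP in the gas phase.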